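The methoxy member: `CC[N-:4]/[N+:2](C)=[N:5]/C.CO[C:3]#[CH:7]>>CC[N:4]1[N:2](C)[N:5](C)[CH:7]=[C:3]1OC`

The difluoromethyl member: `CC[N-:4]/[N+:2](C)=[N:5]/C.FC(F)[C:3]#[CH:7]>>CC[N:4]1[N:2](C)[N:5](C)[CH:7]=[C:3]1C(F)F`

The two reactions drawn here belong to one class: read from left to right, each is a 1,3-dipolar cycloaddition of an azimine to an alkyne.

One change separates the two structures: the group on C3 of the alkyne is methoxy in the methoxy member and difluoromethyl in the difluoromethyl member. Everything else is shared. The azimine is a chain of three nitrogens, N4, N2 and N5. N4 carries an ethyl group and the formal negative charge, N2 carries a methyl group and the formal positive charge, and N5 carries a methyl group and is drawn double-bonded to N2. The alkyne is terminal: C7 holds a hydrogen, C3 holds the varied group, and a triple bond joins them. The bond changes are the same in both members. Two bonds form, N5-C7 and N4-C3, and no bond breaks as drawn. N5-N2 drops to a single bond, and C7-C3 drops to a double bond. Note for later: the varied group sits directly on a reacting atom, as C3 gains the bond to N4. Methoxy is attached through its oxygen, difluoromethyl through a carbon bearing two fluorines and a hydrogen. Each product is a neutral five-membered ring of N4, N2, N5, C7 and C3, with the ring double bond between C7 and C3 and the varied group on C3.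

Both levels are asked on one set of geometries, optimised at B3LYP-D3(BJ)/def2-SVP; the numbers compared are electronic energies in the gas phase; gaps of 1.0 kcal/mol or less are left uncalled; either member's barrier starts from the separated molecules. The methoxy member comes to a barrier of 13.5 kcal/mol at B3LYP-D3(BJ)/def2-SVP, the difluoromethyl member to one of 9.3 kcal/mol: the two lie 4.2 kcal/mol apart, and the difluoromethyl member has the lower barrier. The barriers at B3LYP-D3(BJ)/def2-TZVP are 18.2 kcal/mol for the methoxy member and 13.7 kcal/mol for the difluoromethyl member, a gap of 4.5 kcal/mol with the difluoromethyl member as the lower. From B3LYP-D3(BJ)/def2-SVP to B3LYP-D3(BJ)/def2-TZVP the methoxy member's barrier moves by +4.7 kcal/mol and the difluoromethyl member's by +4.4 kcal/mol; taken as the difluoromethyl member's barrier less the methoxy member's, the gap is -4.2 kcal/mol at B3LYP-D3(BJ)/def2-SVP and -4.5 kcal/mol at B3LYP-D3(BJ)/def2-TZVP, a move of 0.3 kcal/mol. Among 532 counted pairs that 359 reactions of the class form, a gap moves by 0.6 kcal/mol in the median where a barrier moves by 5.1 kcal/mol (sizes alone), and by 1.4 kcal/mol or less in eight pairs of ten; the order that is called at B3LYP-D3(BJ)/def2-SVP, in 355 pairs, stands at B3LYP-D3(BJ)/def2-TZVP in 311, is turned round in none and is too close to call in 44; the count holds this pair too. As for a further pair of this class, the estimate of the gap at B3LYP-D3(BJ)/def2-TZVP is the gap at B3LYP-D3(BJ)/def2-SVP, to within 1.4 kcal/mol in eight cases of ten; the barriers themselves move at least twice as far: 5.1 kcal/mol in the median against 0.6 kcal/mol; how true either level is lies outside these numbers. Worked on this pair: a move of 0.3 kcal/mol, within the 1.4 kcal/mol that eight of ten keep; the pair's order holds: the difluoromethyl member has the lower barrier at B3LYP-D3(BJ)/def2-SVP and at B3LYP-D3(BJ)/def2-TZVP.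

How often such an estimate holds was counted on some computed cases of the class; for further cases it may hold less often.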